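The ring of reacting atoms at the saddle point of `C[CH:4](N)C[C:6](=O)[OH:7]>>C[C:4]1(N)C[C:6]1=O.[OH2:7]` has four members: C4, C6, O7 and H4. Sorted by what happens to the bonds, this step stands with steps that start from one molecule, from two public data sets, recomputed at one level, in which likewise a carbon-carbon bond forms, a hydrogen-oxygen bond forms, a carbon-hydrogen bond breaks and a carbon-oxygen bond breaks. The class takes in which changing bonds share an atom and leaves out all else in a structure; in size the members go up to 10 non-hydrogen atoms. The reactant `C[CH:4](N)C[C:6](=O)[OH:7]` is an amino acid with an open chain of four carbons, drawn uncharged. C4 carries a methyl group, an amino group, H4 and a methylene group, and that methylene group links C4 to C6, the carbon of the carboxylic acid group. C6 bears a doubly bonded oxygen and the hydroxyl oxygen O7, which has one hydrogen of its own. Two bonds break: C4-H4 at the amino-bearing carbon and C6-O7 at the acid carbon. Two bonds form: O7-H4 joins the hydroxyl oxygen to the hydrogen taken from C4, and C4-C6 links the two carbons that the methylene group already connects. O7 and H4 end up in `[OH2:7]`, water, where O7 holds its original hydrogen and the former H4. The other product, `C[C:4]1(N)C[C:6]1=O`, is a cyclopropanone: its three-membered ring consists of C4, the methylene carbon and C6, with C4 bearing the methyl and amino groups and C6 the doubly bonded oxygen. Both barriers count from the minimum at the reactant end of the path, at B3LYP-D3(BJ)/def2-SVP, with geometries and harmonic frequencies of that level, as an ideal gas at 298.15 K and 1 atm; in this class one molecule passes through the saddle point. To the electronic barrier are added the changes in zero-point energy and thermal enthalpy and the entropy term, which is minus the temperature times the change in entropy. This step's barrier is 99.0 kcal/mol in electronic energy and 94.0 kcal/mol in free energy: a correction of -5.0 kcal/mol. Among 34 steps of this class the correction runs from -6.7 kcal/mol to -3.3 kcal/mol in four cases of five, with -4.8 kcal/mol as its median; the step told here lies inside that range. An estimate for a further step of the class: its electronic barrier with 4.8 kcal/mol taken off, give or take 1.9 kcal/mol; at least four counted steps in five bear that out. On this step the rule predicts 94.2 kcal/mol, the calculation finds 94.0 kcal/mol, 0.2 kcal/mol away, inside the margin.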